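The forecaster thought at once of a dipole closing onto an alkene through a single transition state. I follow that thought before I look at any number.

What do the drawings say? Partner A is `[CH2:7]=[N+:5]=[N-:3]`, which bears N3, N5 and C7, and partner B is `[CH2:8]=[C:9](C)[Si](C)(C)C`, which bears C8 and C9. The product is `C[C:9]1([Si](C)(C)C)[CH2:7][N:5]=[N:3][CH2:8]1`, a five-membered ring. C7-C9 forms. N3-C8 forms. C9 bears a methyl group and a trimethylsilyl group. C8 is a plain methylene end. I commit to that map and move on.

Now the forecaster's reasoning. The forecaster reasoned that the carbon end of the dipole would be its more nucleophilic end. It reasoned that this carbon should normally seek the open alkene terminus, whereas here it would have to go to the substituted one. The forecaster judged that the silyl group would neither activate nor polarize the alkene strongly. The forecaster concluded that the electronic pairing at the substituted carbon would be poor, and that the groups there would push the incoming carbon away. It therefore expected a barrier above that of a plain addition to an unsubstituted alkene.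

On geometry, the forecaster expected the two new bonds to be alike in length. It reasoned that the substituents would keep the carbon-carbon contact somewhat longer than the carbon-nitrogen one. The forecaster pictured both bonds as still long and the ring as partly built, so it guessed a central transition state.

That is the forecast. I go to the calculation, geometry to begin with. The reacting atoms form a ring of five atoms at the saddle point. I ask how long the carbon-carbon contact is there. The optimised structure has C7-C9 measuring 2.26 Å at the transition state. The forecast of 2.35 Å for C7-C9 is 0.09 Å longer than the calculated value and counts as a hit. Next I take the contact from nitrogen to the methylene end. Here I find N3-C8 measuring 2.25 Å. On this distance, the forecast of 2.28 Å for N3-C8 is 0.03 Å longer than the calculated value and counts as a hit.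

Lengths alone do not tell me how much bonding there is. I need bond orders, and a convention for them: charges are IAO charges and bond orders are Wiberg bond orders in the IAO basis, at B3LYP-D3(BJ)/def2-SVP. With that fixed, the saddle point carries a C7-C9 bond order of 0.35 at the transition state and an N3-C8 bond order of 0.33. I set the two side by side: at the transition state, C7-C9 and N3-C8 are about equally far along. The old multiple bonds come next. The alkene shows a C9-C8 bond order of 1.56 at the transition state. Within partner A I read a C7-N5 bond order of 1.29 and an N5-N3 bond order of 2.27. How is the change spread along the path? Along the path the bonds change in one stage. How far along is the saddle point? On average the two forming bonds stand at 34% of their change in bond order at the transition state. Where that places it: the blind forecast that the transition state would be central does not hold: the transition state is early.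

Does charge move between the partners? In the computed charges, partner A has given up 0.06 e of charge at the transition state.

Energy is what remains. A convention before anything else: what follows is electronic energy at ωB97M-V/def2-TZVP on geometries from B3LYP-D3(BJ)/def2-SVP in the gas phase wherever nothing else is named, with each barrier counted from the separated molecules. I want to see what the climb is made of. At the level of the geometry, the 19.8 kcal/mol of electronic energy to distort partner A, the 8.1 kcal/mol of electronic energy to distort partner B and the electronic interaction energy of -15.0 kcal/mol between them add up to the barrier of 12.9 kcal/mol in electronic energy above the separated molecules at B3LYP-D3(BJ)/def2-SVP in the gas phase. I note which partner pays what: the electronic distortion energy of partner A at B3LYP-D3(BJ)/def2-SVP in the gas phase, 19.8 kcal/mol, is larger than that of partner B, 8.1 kcal/mol. The far side of the path interests me too. The ring closure comes with a reaction energy of -37.4 kcal/mol in electronic energy between the separate, relaxed molecules of the two sides at ωB97M-V/def2-TZVP//B3LYP-D3(BJ)/def2-SVP in the gas phase. Then the number the whole line of thought was heading for. The calculation finds a barrier in electronic energy above the separated molecules at ωB97M-V/def2-TZVP//B3LYP-D3(BJ)/def2-SVP in the gas phase that comes to 16.7 kcal/mol. The blind forecast of 22.0 kcal/mol for the barrier in electronic energy above the separated molecules at ωB97M-V/def2-TZVP//B3LYP-D3(BJ)/def2-SVP in the gas phase lies 5.3 kcal/mol over the calculated value.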